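Question: for the ring closure `Clc1ccc([CH:1]=[N+:3]=[N-:5])cc1.C[C:6]#[C:4]Br>>C[C:6]1=[C:4](Br)[N:5]=[N:3][C@H:1]1c1ccc(Cl)cc1`, what does "the barrier" mean, and which values can be quoted for one and the same saddle point?

Start with the drawn structures. In `Clc1ccc([CH:1]=[N+:3]=[N-:5])cc1` the carbon C1 bears one hydrogen and the chlorophenyl ring, and it continues through N3 to the terminal N5. In `C[C:6]#[C:4]Br` the alkyne carbon C6 bears a methyl group and C4 bears the bromine. C1-C6 forms and N5-C4 forms, and the reacting atoms make a ring of five atoms at the transition state. The product is `CC1=C(Br)N=N[C@H]1c1ccc(Cl)cc1`.

The forecaster reasoned that two new sigma bonds are paid for with pi bonding alone, so the step should release much energy. It reasoned that the aryl group stabilises the starting dipole, so the gain should be trimmed somewhat. For the barrier, the forecaster judged that C1 would pair better with the brominated carbon than with the methyl-bearing one. This orientation should therefore cost something extra, while the bromine was expected to help the alkyne react.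

A convention comes before any energy: barriers are counted from the separated molecules; unless something else is named they are given in electronic energy, in the gas phase, at ωB97M-V/def2-TZVP//B3LYP-D3(BJ)/def2-SVP. For the climb to the saddle point the calculation finds a barrier in electronic energy above the separated molecules at ωB97M-V/def2-TZVP//B3LYP-D3(BJ)/def2-SVP in the gas phase that comes to 17.3 kcal/mol. The blind forecast of 17.0 kcal/mol for the barrier in electronic energy above the separated molecules at ωB97M-V/def2-TZVP//B3LYP-D3(BJ)/def2-SVP in the gas phase came out 0.3 kcal/mol too low, which counts as a hit. On the other side of the saddle point lies a -57.3 kcal/mol reaction energy in electronic energy between the separate, relaxed molecules of the two sides at ωB97M-V/def2-TZVP//B3LYP-D3(BJ)/def2-SVP in the gas phase. As to that quantity, the blind forecast of -40.0 kcal/mol for the reaction energy in electronic energy between the separate, relaxed molecules of the two sides at ωB97M-V/def2-TZVP//B3LYP-D3(BJ)/def2-SVP in the gas phase came out 17.3 kcal/mol too high.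

Now the kind of energy. With the vibrational ground level included, one obtains a barrier in electronic energy with zero-point energy above the separated molecules at ωB97M-V/def2-TZVP//B3LYP-D3(BJ)/def2-SVP in the gas phase that comes to 18.2 kcal/mol. The enthalpy of activation is the difference in enthalpy between the saddle point and the starting molecules, thermal terms included. Here it is a barrier in enthalpy above the separated molecules at ωB97M-V/def2-TZVP//B3LYP-D3(BJ)/def2-SVP in the gas phase that comes to 17.9 kcal/mol. The next kind is a barrier in free energy (harmonic, 1 atm) above the separated molecules at ωB97M-V/def2-TZVP//B3LYP-D3(BJ)/def2-SVP in the gas phase that comes to 29.5 kcal/mol. Treating the low modes differently yields a barrier in free energy (low modes after Grimme, 1 atm) above the separated molecules at ωB97M-V/def2-TZVP//B3LYP-D3(BJ)/def2-SVP in the gas phase that comes to 30.6 kcal/mol. Changing the standard state yields a barrier in free energy (low modes after Grimme, 1 M) above the separated molecules at ωB97M-V/def2-TZVP//B3LYP-D3(BJ)/def2-SVP in the gas phase that comes to 28.7 kcal/mol.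

Next the level of theory, on unchanged geometries: the barrier in electronic energy above the separated molecules in the gas phase, always with the saddle point and the minima on both sides as optimised at B3LYP-D3(BJ)/def2-SVP, comes to 14.1 kcal/mol at B3LYP-D3(BJ)/def2-SVP, 20.3 kcal/mol at B3LYP/6-31G(d), 16.2 kcal/mol at M06-2X/6-31G(d), 19.7 kcal/mol at M06-2X/def2-TZVP and 17.3 kcal/mol at ωB97M-V/def2-TZVP. Against the geometry's own level, going from B3LYP-D3(BJ)/def2-SVP to B3LYP/6-31G(d)//B3LYP-D3(BJ)/def2-SVP, in electronic energy in the gas phase, raises the barrier, counted from the separated molecules, by 6.2 kcal/mol. Likewise, going from B3LYP-D3(BJ)/def2-SVP to M06-2X/def2-TZVP//B3LYP-D3(BJ)/def2-SVP, in electronic energy in the gas phase, raises the barrier, counted from the separated molecules, by 5.6 kcal/mol.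

Finally the medium. For acetonitrile, going from the gas phase to the SMD (solvation model based on density) continuum model of acetonitrile at B3LYP-D3(BJ)/def2-SVP, in electronic energy, moves the barrier, counted from the separated molecules, by 0.2 kcal/mol, which counts as about the same. For toluene, going from the gas phase to the SMD (solvation model based on density) continuum model of toluene at B3LYP-D3(BJ)/def2-SVP, in electronic energy, moves the barrier, counted from the separated molecules, by 0.5 kcal/mol, which counts as about the same.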